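Question: how closely can the barrier of the ring opening `NN1CN(N)[N@@H+:5]2[CH-:6][C@H:3]12>>NN1CN(N)[NH:5][CH:6]=[CH:3]1` be estimated from related reactions alone, and how does that estimate stand next to the calculation of the case itself?

One bond breaks in this reaction and none forms: N5-C3 breaks. Its neighbour C3-C6 rises to a double bond. Which other reactions change the same bonds? To see what is being asked of them, read the drawings. The reactant `NN1CN(N)[N@@H+:5]2[CH-:6][C@H:3]12` holds N5, C6 and C3 joined to one another in a ring of three atoms, fused along N5-C3 to a second ring of five atoms. N5 is drawn with a positive formal charge and bears one hydrogen; C6 is drawn with a negative formal charge. Once the fused bond is gone, what remains is a single ring of six atoms, `NN1CN(N)[NH:5][CH:6]=[CH:3]1`, drawn without formal charges, in which N5 stays joined to C6 and C6 is doubly bonded to C3. The two amino groups on the ring nitrogens and the methylene between them are drawn the same on both sides.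

Now the comparison set. The members of the class share this much: N5-C3 breaks, and C3-C6 changes its bond order, from one reactant molecule, in the RGD1 data set, computed anew at B3LYP-D3(BJ)/def2-SVP. Nothing else is shared by rule. The numbers of the class are counted over 33 of the reactions of this class from the RGD1 data set that we have computed anew, drawn by lot, each with a path of our own that joins its two ends.

A word on conventions comes next, before an energy appears: energies are given in electronic energy at ωB97M-V/def2-TZVP//B3LYP-D3(BJ)/def2-SVP in the gas phase, unless something else is named, and a barrier is counted from the minimum at the reactant end of the path. How high do the barriers of these relatives lie? The anchor is a median barrier of the class of 10.2 kcal/mol in electronic energy above the minimum at the reactant end of the path. Toward the bottom of the spread stands a 10th-percentile barrier of the class of 7.0 kcal/mol. What leaves the system on the way to the products is described by a median reaction energy of the class of -50.7 kcal/mol in electronic energy.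

What does this say for the present case? Used as a forecast, the class card's estimate of 10.2 kcal/mol for the barrier in electronic energy above the minimum at the reactant end of the path at ωB97M-V/def2-TZVP//B3LYP-D3(BJ)/def2-SVP in the gas phase, made without this reaction, came out 2.9 kcal/mol too high. How trustworthy is such a forecast across the set? The test of the card on itself yields a mean absolute error of 2.7 kcal/mol for the card's own estimate of the barrier in electronic energy (the median of the other members), each member left out in turn.

Then the case's own energies. For this ring opening the calculation finds a barrier of 7.3 kcal/mol in electronic energy above the minimum at the reactant end of the path at ωB97M-V/def2-TZVP//B3LYP-D3(BJ)/def2-SVP in the gas phase. Between the two ends of the path lies a reaction energy of -58.9 kcal/mol in electronic energy between the minima at the two ends of the path at ωB97M-V/def2-TZVP//B3LYP-D3(BJ)/def2-SVP in the gas phase. Where on the way does the saddle point stand? By the computed path, this is an early transition state.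

How far has the breaking bond stretched at the saddle point? The reacting atoms there form a ring of three atoms, and the only distance to ask about is N5-C3. Among the relatives one finds a median N5-C3 length of 1.83 Å at the transition states of the class, framed by a 10th-percentile N5-C3 length of 1.73 Å and a 90th-percentile N5-C3 length of 1.93 Å. Carried over to this reaction, the class card's estimate of 1.84 Å for N5-C3 at the transition state, made without this reaction, came out 0.07 Å too long. The optimised saddle point itself has an N5-C3 distance of 1.77 Å at the transition state.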